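`N[C@H:9]1[NH:5]N[C@H:4]1[O:7]O`

C4-N5 and C9-O7 have to be made and C4-O7 and C9-N5 broken in `N[C@H:9]1[NH:5]N[C@H:4]1[O:7]O>>N[C@H:9]([O:7]O)[CH:4]1N[NH:5]1`: how high is the barrier of this step, and what margin belongs to a further step of its class?

A class here gathers steps in which the same bonds change; in this step a carbon-nitrogen bond forms, a carbon-oxygen bond forms, a carbon-nitrogen bond breaks and a carbon-oxygen bond breaks; its fellow members are steps that start from one molecule, from two public data sets, recomputed here. The sorting looks at the changing bonds and at which of them share an atom, at nothing beyond in the molecule; the members hold up to 9 non-hydrogen atoms.

The reactant is a saturated four-membered ring of C9, N5, an unlabelled nitrogen and C4, in that order, closed by the bond between C4 and C9. Each ring nitrogen carries one hydrogen. C9 bears an amino group and one hydrogen. C4 bears one hydrogen and a hydroperoxy group, bound through O7. Neither molecule carries a formal charge. On the carbon C9, C9-N5 breaks and the new bond C9-O7 forms; on the carbon C4, C4-O7 breaks and the new bond C4-N5 forms. The product holds a new three-membered ring of C4, N5 and the unlabelled nitrogen. C4 now bears both ring nitrogens, while C9, outside that ring, bears the amino group, the hydroperoxy group through O7, and one hydrogen. As drawn, C4 and C9 both carry a stereo mark in the reactant, and C9 alone in the product. At the saddle point the reacting atoms C4, N5, C9 and O7 form a ring of four atoms.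

The two barriers are taken from the minimum at the reactant end of the path; one level serves throughout, B3LYP-D3(BJ)/def2-SVP, for geometries and harmonic frequencies too; free energies are for an ideal gas at 1 atm, 298.15 K; in this class one molecule passes through the saddle point. A free energy of activation holds more than the electronic barrier: the changes in zero-point energy and thermal enthalpy, and the entropy change times minus the temperature. This step's barrier is 65.9 kcal/mol in electronic energy and 63.3 kcal/mol in free energy: a correction of -2.6 kcal/mol. Four in five of 104 counted steps of the class show a correction from -5.5 kcal/mol to -2.4 kcal/mol, median -4.1 kcal/mol; this step's correction lies inside that range. On a further step of the class take 4.1 kcal/mol off the electronic barrier and keep a margin of 1.7 kcal/mol: that held in at least four of five counted steps. On this step the rule predicts 61.8 kcal/mol, the calculation finds 63.3 kcal/mol, 1.5 kcal/mol away, inside the margin.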